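`CC(=O)[CH:2]=[N+:6]=[N-:1].COC[C:5]#[CH:7]`

One group is swapped between these two reactions: the substituent on C5 of the alkyne is methoxymethyl in one and isopropyl in the other. The other partner, `CC(=O)C=[N+]=[N-]`, stays as it is. The methoxymethyl member is drawn as `CC(=O)[CH:2]=[N+:6]=[N-:1].COC[C:5]#[CH:7]>>COC[C:5]1=[CH:7][C@H:2](C(C)=O)[N:6]=[N:1]1`, and the isopropyl member as `CC(=O)[CH:2]=[N+:6]=[N-:1].CC(C)[C:5]#[CH:7]>>CC(=O)[C@H:2]1[N:6]=[N:1][C:5](C(C)C)=[CH:7]1`.

Reading the drawings, two bonds form, C2-C7 and N1-C5, and a ring of five atoms closes through C2, N6, N1, C5 and C7. C2-N6 drops to a single bond, and the triple bond C7-C5 becomes a double bond. The swapped group stands directly on C5, an atom that takes on a new bond in this step. In the methoxymethyl group, the carbon joined to C5 carries an oxygen. In the isopropyl group, the carbon joined to C5 carries two methyl groups.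

That leaves a few things to ask at the bench chemist's level. What does the swap do to the barrier? Does it change how far the new bond at C5 has come at the transition state? Does it reach C2-C7, at the other alkyne carbon? Does the charge on C5 respond, and does the end of the step move?

For the energies, unless something else is named, an energy here is an electronic energy at ωB97M-V/def2-TZVP on geometries from B3LYP-D3(BJ)/def2-SVP in the gas phase and a barrier is counted from the separated molecules. In the calculation, going from the methoxymethyl member to the isopropyl member raises the barrier in electronic energy above the separated molecules at ωB97M-V/def2-TZVP//B3LYP-D3(BJ)/def2-SVP in the gas phase by 1.4 kcal/mol, from 16.6 kcal/mol to 18.0 kcal/mol.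

Now for the transition states themselves. In the methoxymethyl member the reacting atoms form a ring of five, s-trans at the carbonyl group on C2, and the isopropyl member's optimised structure has a ring of five, s-trans as well. For what follows, bond orders are Wiberg bond orders in the IAO basis and charges are IAO charges, at B3LYP-D3(BJ)/def2-SVP. On position along the path, the transition state is early in both members.

The bond to look at is N1-C5, at the atom that carries the group, and then C2-C7, with the charges on the reacting atoms beside them. The two members are about the same in the share of its change in bond order that C2-C7 has made, the share of its change in bond order that N1-C5 has made, the charge on C2, the charge on N1 and the charge on C7, all at the transition state.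

That leaves C5 itself, the atom the swapped group is attached to. Here, the charge on C5 at the transition state of the isopropyl member, -0.05 e, is more positive than that at the transition state of the methoxymethyl member, -0.08 e.

Both products are the five-membered ring with the acetyl group on C2. What does the step come to at its end? The reaction energy in electronic energy between the separate, relaxed molecules of the two sides at ωB97M-V/def2-TZVP//B3LYP-D3(BJ)/def2-SVP in the gas phase for the methoxymethyl member, -50.2 kcal/mol, and that for the isopropyl member, -50.1 kcal/mol, are about the same.

Back at the barrier, the barrier in electronic energy above the separated molecules at B3LYP-D3(BJ)/def2-SVP in the gas phase for the methoxymethyl member, 13.0 kcal/mol, is lower than that for the isopropyl member, 14.4 kcal/mol.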